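The molecule `C[N+:5](=[CH2:2])[N-:4]C(=O)C(F)(F)F` carries a methyl group on N5 and a trifluoroacetyl group on N4, while C2 is a bare methylene end. Its partner `OC[C:1]#[CH:6]` is a terminal alkyne with a hydroxymethyl group on C1 and a hydrogen on C6. The second member of the pair has a methyl group on C1 instead, as in `C[C:1]#[CH:6]`. The reaction is `C[N+:5](=[CH2:2])[N-:4]C(=O)C(F)(F)F.OC[C:1]#[CH:6]>>C[N:5]1[CH2:2][CH:6]=[C:1](CO)[N:4]1C(=O)C(F)(F)F`: C2-C6 forms, N4-C1 forms, and C2-N5 drops to a single bond. C6-C1 is a triple bond in the alkyne and a double bond as drawn in the product. The product `CN1CC=C(CO)N1C(=O)C(F)(F)F` contains a five-membered ring. The one group that varies therefore sits directly on an atom that gains a bond.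

The forecaster judged the electronic difference between the two groups to be slight, and it expected a small nudge toward the methyl member. The forecaster thought the position of the hydroxymethyl group would decide the matter. The forecaster pictured the hydroxyl hydrogen reaching the carbonyl oxygen of the trifluoroacetyl group during ring closure. That contact would be absent between the separated molecules, and it should stabilise only the hydroxymethyl transition structure. The forecaster concluded that the hydroxymethyl member would have the lower barrier, and it guessed a definite gap between the two members.

The level is ωB97M-V/def2-TZVP//B3LYP-D3(BJ)/def2-SVP in the gas phase, the energies are given in electronic energy and a barrier is counted from the separated molecules, unless something else is named. The blind forecast that the hydroxymethyl member would have the lower barrier holds: the barrier in electronic energy above the separated molecules at ωB97M-V/def2-TZVP//B3LYP-D3(BJ)/def2-SVP in the gas phase for the hydroxymethyl member, 5.6 kcal/mol, is lower than that for the methyl member, 10.9 kcal/mol. On the size of the effect, the blind forecast of 2.0 kcal/mol for the gap by which the hydroxymethyl member would lie below the other, both barriers taken in electronic energy above the separated molecules at ωB97M-V/def2-TZVP//B3LYP-D3(BJ)/def2-SVP in the gas phase, came out 3.3 kcal/mol too small. Set side by side in the calculation, the barrier in electronic energy above the separated molecules at ωB97M-V/def2-TZVP//B3LYP-D3(BJ)/def2-SVP in the gas phase of the hydroxymethyl member lies 5.3 kcal/mol below that of the methyl member.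

The transition states themselves come next, and the charges are IAO charges and the bond orders are of Wiberg's kind, in the IAO basis, at B3LYP-D3(BJ)/def2-SVP. The varied group stands on C1. The next bond to ask about is N4-C1. At the transition state of the methyl member, N4-C1 is less advanced than C2-C6. Turning to C2-C6, at the transition state of the hydroxymethyl member, C2-C6 is further along than N4-C1. As for the place on the path, the transition state is early in both members. Across the remaining measures of the saddle point, the two members are about the same in the mean share of their change in bond order that the two forming bonds have made, the charge on C2, the charge on N4, the charge on C6, the charge on C1 and the synchronicity, all at the transition state.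

At the end of the step, the reaction energy in electronic energy between the separate, relaxed molecules of the two sides at ωB97M-V/def2-TZVP//B3LYP-D3(BJ)/def2-SVP in the gas phase for the methyl member, -59.0 kcal/mol, is higher than that for the hydroxymethyl member, -63.7 kcal/mol. Finally, the barrier in electronic energy above the separated molecules at B3LYP-D3(BJ)/def2-SVP in the gas phase for the hydroxymethyl member, -2.7 kcal/mol, is lower than that for the methyl member, 5.0 kcal/mol.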